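Question: how high is the barrier for the cycloaddition of `[CH2:1]=[CH:4]/[CH:8]=[CH:3]/SC` with `C[N:7]=[O:6]`, and on what does the quoted figure depend?

Read the structures as drawn. The diene runs from C1 through C4 and C8 to C3. C1 is an unsubstituted methylene end, and C3 bears the methylthio group. In the nitroso partner, N7 carries a methyl group and O6 carries nothing. Two bonds form, C3-N7 and C1-O6, so a six-membered ring closes in the product `CS[C@H:3]1[CH:8]=[CH:4][CH2:1][O:6][N:7]1C`. C8-C4 rises to a double bond, while C3-C8 drops to a single bond. C4-C1 drops to a single bond, and N7-O6 drops to a single bond as well. The reacting atoms make a ring of six at the transition state, which is exo.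

The forecaster reasoned that the lone pairs of sulfur push the filled frontier orbital of the diene up in energy. It reasoned that the nitroso group is strongly electrophilic, so it expected an easy reaction with a low barrier. For the reaction energy, the forecaster argued that the new bonds from carbon to nitrogen and oxygen are weaker than carbon-carbon bonds. It thought that the product also keeps a weak nitrogen-oxygen single bond, so the energy release should stay below that of an all-carbon cycloaddition.

A convention comes before any figure: energies are given in electronic energy at ωB97M-V/def2-TZVP//B3LYP-D3(BJ)/def2-SVP in the gas phase, unless something else is named, and a barrier is counted from the separated molecules. For this saddle point the calculation finds a barrier of 20.4 kcal/mol in electronic energy above the separated molecules at ωB97M-V/def2-TZVP//B3LYP-D3(BJ)/def2-SVP in the gas phase. On the height of the climb, the blind forecast of 9.0 kcal/mol for the barrier in electronic energy above the separated molecules at ωB97M-V/def2-TZVP//B3LYP-D3(BJ)/def2-SVP in the gas phase came out 11.4 kcal/mol too low. The ring closure comes with a -35.4 kcal/mol reaction energy in electronic energy between the separate, relaxed molecules of the two sides at ωB97M-V/def2-TZVP//B3LYP-D3(BJ)/def2-SVP in the gas phase. The blind forecast of -27.0 kcal/mol for the reaction energy in electronic energy between the separate, relaxed molecules of the two sides at ωB97M-V/def2-TZVP//B3LYP-D3(BJ)/def2-SVP in the gas phase came out 8.4 kcal/mol too high.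

The starting point of the count is the next setting. The two partners form a complex, and from that zero the same saddle point has a barrier of 23.5 kcal/mol in electronic energy above the complex of the two partners at ωB97M-V/def2-TZVP//B3LYP-D3(BJ)/def2-SVP in the gas phase. At the level of the geometries, counted from the complex of the two partners the barrier in electronic energy at B3LYP-D3(BJ)/def2-SVP in the gas phase is 5.6 kcal/mol higher than counted from the separated molecules. The depth of the complex is no sharp number here: in a double-zeta basis close partners borrow each other's basis functions, and that lowers both the complex and the transition state by a few kcal/mol against the separated molecules.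

Next comes the level of theory, with the structures left untouched: on the geometries optimised at B3LYP-D3(BJ)/def2-SVP, the saddle point's and those of the minima on both sides, the barrier in electronic energy above the separated molecules in the gas phase comes to 10.7 kcal/mol at B3LYP-D3(BJ)/def2-SVP, 10.0 kcal/mol at B3LYP-D3(BJ)/6-31G(d), 15.4 kcal/mol at B3LYP-D3(BJ)/def2-TZVP, 20.2 kcal/mol at M06-2X/def2-TZVP and 20.4 kcal/mol at ωB97M-V/def2-TZVP. Against the geometry's own level, in electronic energy in the gas phase, the change from B3LYP-D3(BJ)/def2-SVP to B3LYP-D3(BJ)/def2-TZVP//B3LYP-D3(BJ)/def2-SVP raises the barrier, counted from the separated molecules, by 4.6 kcal/mol. With another functional, in electronic energy in the gas phase, the change from B3LYP-D3(BJ)/def2-SVP to M06-2X/def2-TZVP//B3LYP-D3(BJ)/def2-SVP raises the barrier, counted from the separated molecules, by 9.5 kcal/mol.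

The medium is the remaining setting. For one model of acetonitrile, going from the gas phase to a conductor-like polarizable continuum model of acetonitrile at B3LYP-D3(BJ)/def2-SVP, in electronic energy, raises the barrier, counted from the separated molecules, by 1.3 kcal/mol. For the other, going from the gas phase to the SMD (solvation model based on density) continuum model of acetonitrile at B3LYP-D3(BJ)/def2-SVP, in electronic energy, moves the barrier, counted from the separated molecules, by 0.6 kcal/mol, which counts as about the same. For toluene, going from the gas phase to the SMD (solvation model based on density) continuum model of toluene at B3LYP-D3(BJ)/def2-SVP, in electronic energy, moves the barrier, counted from the separated molecules, by 0.3 kcal/mol, which counts as about the same.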